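In `COC(=O)[C:7](C)=[N+:5]=[N-:1].CC[CH:2]=[S:9]>>CC[C@@H:2]1[N:1]=[N:5][C@:7](C)(C(=O)OC)[S:9]1`, C7 bears a methyl group and the ester group, while C2 bears an ethyl group and a hydrogen. As drawn, from left to right, this step is a 1,3-dipolar cycloaddition of a diazo compound to a thiocarbonyl group. Partner A is `COC(=O)[C:7](C)=[N+:5]=[N-:1]`, which bears N1, N5 and C7, and partner B is `CC[CH:2]=[S:9]`, which bears C2 and S9.

Two bonds form, C7-S9 and N1-C2. C7-N5 and S9-C2 each drop to a single bond, and N5-N1 is drawn double on both sides. The product is a ring of five atoms. Do the two new bonds arise in one stage or in sequence? How far has each come at the transition state, and which partner gives electrons?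

The saddle point, with a single imaginary frequency of 347i cm-1, has C7-S9 at 2.46 Å and N1-C2 at 2.15 Å at the transition state. The closed ring has C7-S9 at 1.86 Å at the product end of the path and N1-C2 at 1.47 Å. By bond order is meant the Wiberg bond order in the IAO basis, by charge the IAO charge, at B3LYP-D3(BJ)/def2-SVP. The saddle point carries C7-S9 with a bond order of 0.31 at the transition state and N1-C2 with a bond order of 0.36. The bonds already present in the partners show C7-N5 with a bond order of 1.28, S9-C2 with a bond order of 1.52 and N5-N1 with a bond order of 2.25. The two forming bonds have made 34% of their change in bond order on average, and this is an early transition state. As to the sequence, the path runs in one stage, and along the path N1-C2 and C7-S9 change together. The calculation assigns the step a synchronicity of 0.96 at the transition state, and N1-C2 and C7-S9 are about equally far along at the transition state.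

Which way does charge move? Partner A has given up 0.14 e of charge at the transition state, and partner B has taken up 0.14 e of charge at the transition state. Do the frontier orbitals single out one direction? The gap from the HOMO of partner A to the LUMO of partner B at B3LYP-D3(BJ)/def2-SVP, 4.3 eV, and the gap from the HOMO of partner B to the LUMO of partner A at B3LYP-D3(BJ)/def2-SVP, 4.2 eV, are about the same.

What does it cost to bend each partner into shape? For the energies from here on, unless the sentence names something else, read every energy as enthalpy at ωB97M-V/def2-TZVP on geometries from B3LYP-D3(BJ)/def2-SVP in the gas phase and every barrier as measured from the complex of the two partners. The electronic distortion energy of partner B at B3LYP-D3(BJ)/def2-SVP in the gas phase, 6.0 kcal/mol, is smaller than that of partner A, 16.4 kcal/mol. The calculation then finds an electronic interaction energy of -21.5 kcal/mol between the two distorted partners at the transition state at B3LYP-D3(BJ)/def2-SVP in the gas phase.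

How high is the barrier? The step has a barrier of 9.8 kcal/mol in enthalpy above the complex of the two partners at ωB97M-V/def2-TZVP//B3LYP-D3(BJ)/def2-SVP in the gas phase. And where does the step end? The path closes with a -25.8 kcal/mol reaction energy in enthalpy between the minima at the two ends of the path at ωB97M-V/def2-TZVP//B3LYP-D3(BJ)/def2-SVP in the gas phase.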